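`COCc1cnc[c:1]([N:6]=[N+:2]=[N-:9])[n:5]1`

An azido group, the chain N6, N2, N9, stands on C1, and the ring atom next to C1 is the nitrogen N5. The carbon on the other side of N5 bears the methoxymethyl group. The parent ring has six atoms, two of them nitrogens. The step as drawn is `COCc1cnc[c:1]([N:6]=[N+:2]=[N-:9])[n:5]1>>COCc1cnc[c:1]2[n:6][n:2][n:9][n:5]12`. As drawn, from left to right, this step is an azide-tetrazole ring closure. The new bond is N5-N9, and it closes a ring through C1, N6, N2 and N9.

The forecaster reasoned that the lone pair of N5 would attack N9 and that the azido group would bend toward the new ring. The cost of that bending and the nucleophilicity of N5 were expected to set the barrier. The second ring nitrogen stands para to N5. The forecaster reasoned that this position would make the lone pair of N5 less available than in a simple pyridine, and that the barrier would be raised somewhat.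

For the reaction energy, the new ring and an extra nitrogen-nitrogen sigma bond were expected to count in favour of closure. The forecaster thought that the loss of the open azide's bonding, the cost of fusing two rings and the disturbed lone pair of N5 would work against it. The forecaster judged that these terms would nearly cancel, and that the electron-poor ring would push the balance less toward the closed form than a pyridine would. The forecaster expected the closed form to end slightly below the azide.

Throughout, energies are given in electronic energy at ωB97M-V/def2-TZVP//B3LYP-D3(BJ)/def2-SVP in the gas phase and a barrier is counted from the reactant at its lowest located minimum, unless something else is named. The calculation arrives at a barrier of 21.2 kcal/mol at ωB97M-V/def2-TZVP//B3LYP-D3(BJ)/def2-SVP in the gas phase, in electronic energy, above the reactant at its lowest located minimum. The blind forecast of 24.0 kcal/mol for the barrier in electronic energy above the reactant at its lowest located minimum at ωB97M-V/def2-TZVP//B3LYP-D3(BJ)/def2-SVP in the gas phase came out 2.8 kcal/mol too high.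

The same saddle point can also be counted from the point where the path itself starts, which gives a barrier of 20.9 kcal/mol at ωB97M-V/def2-TZVP//B3LYP-D3(BJ)/def2-SVP in the gas phase, in electronic energy, above the minimum at the reactant end of the path.

The level of theory is the next choice: on the geometries optimised at B3LYP-D3(BJ)/def2-SVP, the saddle point's and those of the minima on both sides, the barrier in electronic energy above the reactant at its lowest located minimum in the gas phase comes to 21.4 kcal/mol at B3LYP-D3(BJ)/def2-SVP, 23.5 kcal/mol at M06-2X/6-311+G(d,p), 21.9 kcal/mol at ωB97X-D/6-311+G(d,p), 22.7 kcal/mol at ωB97X-D/def2-SVP and 21.2 kcal/mol at ωB97M-V/def2-TZVP. The shifts against the level of the geometries come next. In electronic energy in the gas phase, the change from B3LYP-D3(BJ)/def2-SVP to M06-2X/6-311+G(d,p)//B3LYP-D3(BJ)/def2-SVP raises the barrier, counted from the reactant at its lowest located minimum, by 2.1 kcal/mol. Likewise, in electronic energy in the gas phase, the change from B3LYP-D3(BJ)/def2-SVP to ωB97X-D/def2-SVP//B3LYP-D3(BJ)/def2-SVP raises the barrier, counted from the reactant at its lowest located minimum, by 1.3 kcal/mol. In the third comparison, in electronic energy in the gas phase, the change from B3LYP-D3(BJ)/def2-SVP to ωB97X-D/6-311+G(d,p)//B3LYP-D3(BJ)/def2-SVP moves the barrier, counted from the reactant at its lowest located minimum, by 0.5 kcal/mol: the two values count as about the same.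

The step comes to a -3.2 kcal/mol reaction energy at ωB97M-V/def2-TZVP//B3LYP-D3(BJ)/def2-SVP in the gas phase, in electronic energy, between the minima at the two ends of the path. Reactant and product show a -2.8 kcal/mol reaction energy at ωB97M-V/def2-TZVP//B3LYP-D3(BJ)/def2-SVP in the gas phase, in electronic energy, between the reactant and the product, each at its lowest located minimum. The level of the geometries brings a 2.4 kcal/mol reaction energy at B3LYP-D3(BJ)/def2-SVP in the gas phase, in electronic energy, between the minima at the two ends of the path. On where the step leads, the blind forecast of -3.0 kcal/mol for the reaction energy in electronic energy between the reactant and the product, each at its lowest located minimum at ωB97M-V/def2-TZVP//B3LYP-D3(BJ)/def2-SVP in the gas phase came out 0.2 kcal/mol too low, which counts as a hit.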